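What could the forecaster see? I start there. It had the two drawn structures, the list of bonds that change, the method and the medium. It had no energy, no length, no bond order. I put myself in the same seat.

The reactant is `C[C:1]1(O)C[C:3](N)=[C:5](O)[C:8]1=[O:2]`. I read a five-membered carbon ring. C1 carries a methyl group and a hydroxyl group. C8 is the carbonyl carbon, with O2 on it. C5 bears the enol hydroxyl group, and C3 bears the amino group. A methylene carbon links C1 and C3.

The product is `C[C:1]1(O)C[C:3]1(N)[C:5](O)=[C:8]=[O:2]`. Now I read a three-membered ring made of C1, the methylene carbon and C3. C5, C8 and O2 hang outside it as a ketene chain.

I commit to the bookkeeping. C1-C3 forms. C1-C8 breaks. C5-C3 drops to a single bond. C8-C5 rises to a double bond. With the labels in place the whole step is `C[C:1]1(O)C[C:3](N)=[C:5](O)[C:8]1=[O:2]>>C[C:1]1(O)C[C:3]1(N)[C:5](O)=[C:8]=[O:2]`.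

Now the forecast. The forecaster pictured C1 migrating from the carbonyl carbon to the amino-bearing carbon. It reasoned that everything about the product costs energy. A small ring was expected to be costly. The forecaster judged a ketene to be worse off than the conjugated ring it replaces. It thought that the amino group and the hydroxyl group on the migrating carbon might ease the shift somewhat. The forecaster concluded that these helps should be outweighed by the costs. From that it inferred that the saddle point should look like the product. The new bond should then be close to made, and the old bond should already be stretched. That is where its guesses for the barrier, the two lengths and the position came from.

Time for the calculation. I take geometry before anything else. For the new bond, the optimised saddle point has C1-C3 measuring 2.00 Å at the transition state. The forecast of 1.92 Å for C1-C3 was 0.08 Å too short, which counts as a hit. For scale I note C1-C3 measuring 1.52 Å at the product end of the path.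

Next the bond that goes. At the saddle point I find C1-C8 measuring 2.43 Å at the transition state. On this length, the forecast of 2.30 Å for C1-C8 was 0.13 Å too short, which counts as a hit. Its starting value is C1-C8 measuring 1.54 Å at the reactant end of the path.

How far along are these two bonds? I need a convention: by bond order is meant the Wiberg bond order in the IAO basis, by charge the IAO charge, at B3LYP-D3(BJ)/def2-SVP. With that fixed, C1-C3 has covered 46% of the way to its product bond order at the transition state. Then the other one: C1-C8 has covered 79% of the way to its product bond order. The chain outside the small ring shows a C8-C5 bond order of 1.59 and a C5-C3 bond order of 1.03. I also note that on average the two forming and breaking bonds stand at 62% of their change in bond order. As for where the saddle point lies, the blind forecast that the transition state would be late holds: the transition state is late.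

Only the energy is left. Another convention is due here: the level is ωB97M-V/def2-TZVP//B3LYP-D3(BJ)/def2-SVP in the gas phase and the energies are given in electronic energy, unless something else is named; a barrier is counted from the minimum at the reactant end of the path. The two ends are separated by a reaction energy of 58.9 kcal/mol in electronic energy between the minima at the two ends of the path at ωB97M-V/def2-TZVP//B3LYP-D3(BJ)/def2-SVP in the gas phase. For the climb, the calculation gives a barrier of 85.4 kcal/mol in electronic energy above the minimum at the reactant end of the path at ωB97M-V/def2-TZVP//B3LYP-D3(BJ)/def2-SVP in the gas phase. The blind forecast of 52.0 kcal/mol for the barrier in electronic energy above the minimum at the reactant end of the path at ωB97M-V/def2-TZVP//B3LYP-D3(BJ)/def2-SVP in the gas phase was 33.4 kcal/mol too low.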